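Take the step as drawn and read off the groups at its reacting atoms: `CCO[C@@H](C)[CH:1]=[O+:3][BH-:5](C)C>>CCO[C@@H](C)[CH2:1][O:3][B:5](C)C`. The step drawn here, read from left to right, is a hydride shift from boron to carbon in the Lewis adduct of a borane and a carbonyl compound.

What do you find on the left? You find one neutral molecule, the adduct of dimethylborane and an aldehyde, with a positive formal charge on O3 and a negative one on B5. Start at C1, the aldehyde carbon. Next to it stands a stereocentre that bears an ethoxy group and a methyl group. C1 has one hydrogen of its own, and a double bond joins it to O3. What sits on boron? B5 carries two methyl groups and H5, and O3 links it to the carbonyl carbon.

And on the right? You again find one neutral molecule, an alkoxy dimethylborane. Which bonds differ between the two sides? H5 is bound to B5 on the left and to C1 on the right: H5-C1 is the new bond, and B5-H5 is lost. C1-O3 drops to a single bond. C1 is now a methylene carbon with two hydrogens, and the stereocentre stands next to it. B5 has three bonds, and neither O3 nor B5 carries a formal charge on this side.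

Each reaction energy is the difference between the reactant and the product, each at its lowest located minimum: what the product side has, less what the reactant side has; the class is one in which one molecule becomes another; the geometries, the harmonic frequencies and the energies all come from one level, B3LYP-D3(BJ)/def2-SVP in the gas phase; 298.15 K, every species an ideal gas at 1 atm. The electronic reaction energy of this step, -48.7 kcal/mol, becomes -45.6 kcal/mol in free energy: the correction amounts to +3.1 kcal/mol. By itself the entropy term is +0.8 kcal/mol: no molecule is gained or lost, so little free motion is traded for vibration or back; the rest of the correction, +2.3 kcal/mol, is zero-point energy and thermal enthalpy. Class aside, over 14,077 computed steps in which one molecule becomes another, none larger than 26 non-hydrogen atoms, the middle one of the corrections is 0.0 kcal/mol; four in five stay between -1.7 kcal/mol and +2.8 kcal/mol; for any such step of a class not counted here the electronic reaction energy stands as the estimate; margin 2.8 kcal/mol. In this class by itself 253 steps are counted: a median correction of +2.8 kcal/mol, with four in five from +1.7 kcal/mol to +3.7 kcal/mol; this step's own correction lies inside that range. With the class known, add 2.8 kcal/mol to a further step's electronic reaction energy to get the one in free energy, with a margin of 1.1 kcal/mol, as far as that range reaches from the median; neither margin says how accurate a reaction energy is at this level: each measures the spread of the correction. On this step the coarser rule adds nothing: -48.7 kcal/mol against -45.6 kcal/mol computed, 3.1 kcal/mol apart, outside the coarser rule's margin of 2.8 kcal/mol. By the class's rule the estimate is -48.7 kcal/mol plus 2.8 kcal/mol, or -45.9 kcal/mol: a gap of 0.3 kcal/mol to the computed -45.6 kcal/mol, inside that rule's margin of 1.1 kcal/mol; on this step the class's rule is the closer of the two.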